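Start with the bonds that have to be made and broken in `N[C:4]1([OH:3])N[CH:6]1O.C[CH:1]=[CH2:9]>>C[CH:1]([CH3:9])[CH:6](O)N[C:4](N)=[O:3]`. A class means here the same pattern of bonds that form, break or change their order, between the same elements; its members are steps of two public data sets, computed anew. What are the two molecules? One is a three-membered ring of C4, C6 and a nitrogen atom that bears one hydrogen. C4 carries an amino group and the hydroxyl group whose oxygen is O3 and whose hydrogen is H3. C6 carries a hydroxyl group of its own and one hydrogen. The other molecule is propene, `[CH2:9]=[CH:1]C`: C1 bears a methyl group and one hydrogen, C9 is the methylene end, and the two are joined by a double bond. Which bonds form? C9-H3 forms, and C6-C1 forms, so the new bonds join the ring molecule's atoms to both alkene carbons of propene. Which bonds break? O3-H3 breaks, and C6-C4 breaks. That second bond is one edge of the three-membered ring, so the ring opens. What about the two bonds that stay? C4-O3 rises to a double bond, and C1-C9 drops to a single bond. Trace the atoms and you see H3 pass from O3 to C9, while C6 leaves C4 for C1. At the saddle point the reacting atoms H3, O3, C4, C6, C1 and C9 form a ring of six atoms. What is new in the product? C1 now bears two methyl groups, C9 being one of them, and C6, which keeps its hydroxyl group; C4 is now a urea carbon, with O3 as its carbonyl oxygen beside the amino group and the nitrogen. The geometries come from B3LYP-D3(BJ)/def2-SVP; the barriers, electronic energies in the gas phase, count from the separated molecules. From M06-2X/def2-TZVP to ωB97M-V/def2-TZVP this step's barrier goes from 40.6 kcal/mol to 40.5 kcal/mol: by -0.1 kcal/mol. The 68 steps of its class computed alike show -0.3 kcal/mol in the median for that change, eight of ten between -1.1 kcal/mol and +1.4 kcal/mol: this step lies inside that span. The class's median move, -0.3 kcal/mol, is small: what counts on a next step of this class computed alike is the allowance: the barrier at M06-2X/def2-TZVP with the median added came within 1.7 kcal/mol of the barrier at ωB97M-V/def2-TZVP in eight of ten or more of these steps. For this step too the sum came within the allowance: 40.3 kcal/mol, 0.2 kcal/mol from its barrier at ωB97M-V/def2-TZVP; with nothing added the two barriers lie 0.1 kcal/mol apart; this step is itself among the 68 steps counted.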